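In `C[CH:6]=[O:1].C#[C:7][N:2](C)C>>C#[C:7][O:1][CH:6](C)[N:2](C)C`, C6 is the carbonyl carbon of acetaldehyde and carries a methyl group and a hydrogen, while C7 is an alkyne carbon bonded to the nitrogen N2. A carbon-nitrogen bond forms, a carbon-oxygen bond forms, a carbon-nitrogen bond breaks and a carbon-oxygen double bond becomes a single bond: this step and the other members of its class, steps that start from two molecules, taken from a public data set and computed anew, share this pattern of bonds. Membership goes by the changing bonds and by which of them share an atom, not by what else the molecules bear; the largest member has 10 non-hydrogen atoms. O1 is the carbonyl oxygen and carries nothing beyond its double bond to C6. N2 carries two methyl groups and no hydrogen. C7 is triply bonded to a terminal carbon with one hydrogen. Neither molecule carries a formal charge. The two molecules hold three and five non-hydrogen atoms, and the single product holds all eight. Four bonds change among four atoms. Each of the two bonds that form joins an atom of the alkyne to an atom of the aldehyde: N2-C6 forms, and C7-O1 forms. In the same step, N2-C7 breaks and C6-O1 drops to a single bond. The atoms N2, C6, O1 and C7 form a ring of four atoms at the saddle point. In the product `C#[C:7][O:1][CH:6](C)[N:2](C)C`, C6 bears a methyl group, a hydrogen, O1 and N2, O1 links C6 to C7, and C7 bears O1 in place of N2. B3LYP-D3(BJ)/def2-SVP for energies, geometries and harmonic frequencies alike, ideal gases at 298.15 K and 1 atm each; in this class two molecules meet at the saddle point, and barriers count from the separated molecules. Three terms lead from the electronic barrier to the free energy of activation: zero-point energy, thermal enthalpy, and minus the temperature times the entropy, each as a change. This step's barrier is 41.2 kcal/mol in electronic energy and 57.4 kcal/mol in free energy: a correction of +16.2 kcal/mol. The entropy term alone comes to +14.9 kcal/mol: at the saddle point two molecules move as one unit, and free motion has turned into vibration. In the 120 steps counted for this class the median correction is +14.0 kcal/mol, four in five from +11.8 kcal/mol to +15.4 kcal/mol; this step's correction lies over that range. The rule to carry over: electronic barrier plus 14.0 kcal/mol gives the barrier in free energy, within 2.2 kcal/mol for at least four in five counted steps. This step's own sum, 55.2 kcal/mol, misses the computed 57.4 kcal/mol by 2.2 kcal/mol: inside the margin; the margin is the longer of that range's two sides from the median, so a step beyond the end nearer the median can still lie inside it.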